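What sits on the reacting atoms? The reaction as drawn is `COC(=O)OC/[C:9]([CH2:6]OC(=O)OC)=[O+:3]/[O-:8]>>COC(=O)OC/[C:9](=[CH:6]/OC(=O)OC)[O:3][OH:8]`. C9 carries C6 and a methylene group that leads through oxygen to a methyl carbonate. C6 holds H6, a second hydrogen and a carbonate oxygen of its own. C9 is double-bonded to O3, and O3 bears the end oxygen O8, with a formal plus charge on O3 and a formal minus charge on O8. The step drawn here, read from left to right, is a 1,4-shift of a hydrogen from the syn alkyl group of a carbonyl oxide to its end oxygen.

Which bonds have to change? H6-O8 forms and H6-C6 breaks. C6-C9 rises to a double bond and C9-O3 drops to a single bond. The product carries a hydroperoxide group on C9.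

What should that cost? The forecaster reasoned that the carbonate oxygen on C6 would weaken H6-C6 through its lone pair. The forecaster argued that the inductive pull of the carbonate should partly offset this. It concluded that the barrier should be somewhat eased on balance. The forecaster reasoned that the new oxygen-hydrogen bond and the conjugated carbon-carbon double bond should make the step clearly favourable.

Which energy is meant has to be fixed first: energies are given in electronic energy at ωB97M-V/def2-TZVP//B3LYP-D3(BJ)/def2-SVP in the gas phase, unless something else is named, and a barrier is counted from the reactant at its lowest located minimum. How high is the saddle point? The calculation gives a barrier in electronic energy above the reactant at its lowest located minimum at ωB97M-V/def2-TZVP//B3LYP-D3(BJ)/def2-SVP in the gas phase that comes to 24.1 kcal/mol. The blind forecast of 16.0 kcal/mol for the barrier in electronic energy above the reactant at its lowest located minimum at ωB97M-V/def2-TZVP//B3LYP-D3(BJ)/def2-SVP in the gas phase was 8.1 kcal/mol too low.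

Is the bare electronic energy all that has to be known? Adding the vibrations at their zero point brings a barrier in electronic energy with zero-point energy above the reactant at its lowest located minimum at ωB97M-V/def2-TZVP//B3LYP-D3(BJ)/def2-SVP in the gas phase that comes to 21.2 kcal/mol. The enthalpy of activation is the heat content of the saddle point minus that of the reactant, with zero-point and thermal energy added to the electronic energy of each. Next comes a barrier in enthalpy above the reactant at its lowest located minimum at ωB97M-V/def2-TZVP//B3LYP-D3(BJ)/def2-SVP in the gas phase that comes to 21.1 kcal/mol. Free energy then stands at a barrier in free energy (harmonic, 1 atm) above the reactant at its lowest located minimum at ωB97M-V/def2-TZVP//B3LYP-D3(BJ)/def2-SVP in the gas phase that comes to 20.5 kcal/mol. Does the handling of the low modes matter? Treating them separately yields a barrier in free energy (low modes after Grimme, 1 atm) above the reactant at its lowest located minimum at ωB97M-V/def2-TZVP//B3LYP-D3(BJ)/def2-SVP in the gas phase that comes to 21.0 kcal/mol. And the standard state? Changing it yields a barrier in free energy (harmonic, 1 M) above the reactant at its lowest located minimum at ωB97M-V/def2-TZVP//B3LYP-D3(BJ)/def2-SVP in the gas phase that comes to 20.5 kcal/mol. The separate low-mode treatment on that state has a barrier in free energy (low modes after Grimme, 1 M) above the reactant at its lowest located minimum at ωB97M-V/def2-TZVP//B3LYP-D3(BJ)/def2-SVP in the gas phase that comes to 21.0 kcal/mol.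

Does the figure depend on the functional? Keeping the structures of the saddle point and of the minima on both sides as B3LYP-D3(BJ)/def2-SVP gave them, the barrier in electronic energy above the reactant at its lowest located minimum in the gas phase is 25.7 kcal/mol at B3LYP-D3(BJ)/def2-SVP, 23.6 kcal/mol at PBE0-D3(BJ)/def2-SVP, 25.6 kcal/mol at ωB97X-D/def2-SVP and 24.1 kcal/mol at ωB97M-V/def2-TZVP. One comparison at a time: set against B3LYP-D3(BJ)/def2-SVP, PBE0-D3(BJ)/def2-SVP//B3LYP-D3(BJ)/def2-SVP lowers the barrier, counted from the reactant at its lowest located minimum, by 2.1 kcal/mol, both in electronic energy in the gas phase. The second comparison runs the same way: set against B3LYP-D3(BJ)/def2-SVP, ωB97X-D/def2-SVP//B3LYP-D3(BJ)/def2-SVP moves the barrier, counted from the reactant at its lowest located minimum, by 0.1 kcal/mol, which counts as about the same, both in electronic energy in the gas phase.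

What of a continuum around the molecule? For the first case, going from the gas phase to a conductor-like polarizable continuum model of toluene at B3LYP-D3(BJ)/def2-SVP, in electronic energy, moves the barrier, counted from the reactant at its lowest located minimum, by 0.9 kcal/mol, which counts as about the same. The next case is this: going from the gas phase to a conductor-like polarizable continuum model of acetonitrile at B3LYP-D3(BJ)/def2-SVP, in electronic energy, raises the barrier, counted from the reactant at its lowest located minimum, by 1.8 kcal/mol. The last one completes the series: going from the gas phase to the SMD (solvation model based on density) continuum model of acetonitrile at B3LYP-D3(BJ)/def2-SVP, in electronic energy, raises the barrier, counted from the reactant at its lowest located minimum, by 2.1 kcal/mol.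

Where does the step lead? The step has a reaction energy of -18.8 kcal/mol in electronic energy between the minima at the two ends of the path at ωB97M-V/def2-TZVP//B3LYP-D3(BJ)/def2-SVP in the gas phase. The geometry's own level gives a reaction energy of -15.8 kcal/mol in electronic energy between the minima at the two ends of the path at B3LYP-D3(BJ)/def2-SVP in the gas phase. The calculation also has a reaction energy of -20.3 kcal/mol in electronic energy between the separate, relaxed molecules of the two sides at ωB97M-V/def2-TZVP//B3LYP-D3(BJ)/def2-SVP in the gas phase. The blind forecast of -19.0 kcal/mol for the reaction energy in electronic energy between the separate, relaxed molecules of the two sides at ωB97M-V/def2-TZVP//B3LYP-D3(BJ)/def2-SVP in the gas phase was 1.3 kcal/mol too high, which counts as a hit.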